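Start with the bonds that have to change, as the labels mark them in the reaction `CC(=O)[N-:8]/[N+:5](C)=[N:7]/C(F)(F)F.C[C:9]#[CH:1]>>CC(=O)[N:8]1[N:5](C)[N:7](C(F)(F)F)[C:9](C)=[CH:1]1`. As drawn, from left to right, this step is a 1,3-dipolar cycloaddition of an azimine to an alkyne. N7-C9 forms and N8-C1 forms: these are the two new bonds, and each joins a nitrogen of the azimine to a carbon of the alkyne. N7-N5 drops to a single bond, and the C9-C1 triple bond drops to a double bond. N8-N5 is drawn as a single bond on both sides of the arrow.

The azimine is an open chain of three nitrogens, N8, N5 and N7. N8 stands at one end; it carries an acetyl group, joined through the carbonyl carbon, and a formal negative charge. N5 stands in the middle; it carries a methyl group and a formal positive charge. N7 stands at the other end, is joined to N5 by the drawn double bond and carries a trifluoromethyl group. The partner is propyne, a molecule of three carbons. C9 is the inner alkyne carbon and carries the methyl group; C1 is the end carbon and carries the one hydrogen. As drawn, the nitrogen with the trifluoromethyl group, N7, meets the carbon with the methyl group, C9, and the nitrogen with the acetyl group, N8, meets the carbon with the hydrogen, C1.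

The product is a neutral five-membered ring of N8, N5, N7, C9 and C1, with one double bond in the ring, between C9 and C1.

On geometries from B3LYP-D3(BJ)/def2-SVP throughout: electronic energies in the gas phase, with barriers from the separated molecules. The barrier of this step: 14.3 kcal/mol at M06-2X/def2-TZVP; 14.0 kcal/mol at ωB97M-V/def2-TZVP; the move, -0.3 kcal/mol. The 255 steps of its class computed alike show -0.9 kcal/mol in the median for that change, eight of ten between -1.7 kcal/mol and -0.2 kcal/mol: this step lies inside that span. In eight of ten or more of these steps the class's median, added to the barrier at M06-2X/def2-TZVP, gave the barrier at ωB97M-V/def2-TZVP to within 0.8 kcal/mol: on a next step of the class computed alike allow for that much. Held against this step: the sum, 13.4 kcal/mol, lies 0.6 kcal/mol from the barrier at ωB97M-V/def2-TZVP, 14.0 kcal/mol: inside the allowance.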